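`CC[C:1]([CH:7]=[CH2:3])=[CH2:5].O=C[C:8](Br)=[CH2:4]`

Two new carbon-carbon bonds have to be made: C3-C8 forms between a methylene end of the diene and the bromine-bearing alkene carbon of the aldehyde, and C5-C4 forms between the other methylene end of the diene and the methylene end of the aldehyde. No bond has to be broken outright. The rest is a shift of double bonds within the same carbon skeleton: C3-C7 drops to a single bond, C1-C5 drops to a single bond, C8-C4 drops to a single bond, and C7-C1 rises to a double bond. No hydrogen moves from one carbon to another. Written with its labels, the whole change is `CC[C:1]([CH:7]=[CH2:3])=[CH2:5].O=C[C:8](Br)=[CH2:4]>>CC[C:1]1=[CH:7][CH2:3][C@@:8](Br)(C=O)[CH2:4][CH2:5]1`.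

The diene is `CC[C:1]([CH:7]=[CH2:3])=[CH2:5]`, an open chain of four carbons running C5, C1, C7, C3. Its inner carbon C1 carries an ethyl group, the other inner carbon C7 carries one hydrogen, and C3 and C5 are the two methylene ends. The other molecule is `O=C[C:8](Br)=[CH2:4]`, a small unsaturated aldehyde. Its carbon C8 carries both a bromine atom and the formyl group, and C4 is its methylene end. The formyl carbon and its oxygen have no label, and their bonds stay as drawn, as does the carbon-bromine bond.

At the transition state the reacting atoms form a ring of six atoms.

The product is `CC[C:1]1=[CH:7][CH2:3][C@@:8](Br)(C=O)[CH2:4][CH2:5]1`, a cyclohexene. Its ring runs C1, C7, C3, C8, C4, C5 and back to C1. The ethyl group stays on C1, which is now one carbon of the ring double bond, and C7 is the other, still with its one hydrogen. C3, C4 and C5 are ring methylene groups. C8 is now a ring carbon with no hydrogen, bonded to C3 and C4 and still carrying the bromine atom and the formyl group, and it is the one stereocentre of the product as drawn. C8 lies straight across the ring from C1, so the bromine and formyl groups end up opposite the ethyl-bearing carbon.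

A card of this reaction's class is counted over 38 reactions that we have computed ourselves, each with a path that joins its two ends; each is, as drawn, a Diels-Alder reaction; all of them are computed here along the path that puts the dienophile's carbonyl, cyano or nitro group exo (away from the diene's inner carbons) and places the carbon that bears it 1,4 to the diene's substituted carbon on the new ring, and pair a 2-substituted open-chain diene with a 1,1-disubstituted alkene. At ωB97M-V/def2-TZVP//B3LYP-D3(BJ)/def2-SVP in the gas phase, all energies are electronic; a barrier counts from the separated molecules. The card's barriers have a median of 16.8 kcal/mol; eight of ten lie between 14.9 kcal/mol and 18.5 kcal/mol. How far such an estimate carries, the members show: left out in turn and given the median of the others, they are missed by 1.4 kcal/mol on the mean; for 82% of them the estimate lies within two kcal/mol. Made without this reaction, the estimate is 17.0 kcal/mol. Calculated, the barrier is 15.8 kcal/mol. That lies inside the span of the card's middle eight tenths. The estimate came out 1.2 kcal/mol too high, a miss about as large as the card's mean error of 1.4 kcal/mol. At the saddle point, C3-C8: between 2.51 Å and 2.79 Å in eight of ten of the card's reactions, 2.61 Å by the card's estimate, 2.72 Å in the calculation; C5-C4: between 1.99 Å and 2.09 Å in eight of ten of the card's reactions, 2.04 Å by the card's estimate, 2.01 Å in the calculation. The saddle point is early, judged by how far the bond changes have come.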